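`CC(C)(C)c1ccc[c:3]([C:7](=O)[N:9]=[N+:5]=[N-:4])c1`

Notes to self on this step. Start with the drawing. The ring carbon C3 carries the carbonyl carbon C7, and C7 carries the oxygen and the azide chain, N9, then N5, then the terminal N4. N5 bears the formal plus charge and N4 the formal minus charge. A tert-butyl group sits on the ring, meta to C3.

The full reaction as drawn: `CC(C)(C)c1ccc[c:3]([C:7](=O)[N:9]=[N+:5]=[N-:4])c1>>CC(C)(C)c1ccc[c:3]([N:9]=[C:7]=O)c1.[N:5]#[N:4]`.

The step drawn here, read from left to right, is a Curtius rearrangement.

Reading across the arrow, C3 is bonded to C7 on the left and to N9 on the right. So C3-N9 forms, C3-C7 breaks and N9-N5 breaks. C7-N9 rises to a double bond, and N5 and N4 leave as dinitrogen. The oxygen stays on C7.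

The forecaster pictured one transition state in which nitrogen loss and aryl migration would run together. It reasoned that N9 should become electron-deficient as N9-N5 stretched, and that C3 would supply the electrons. It thought the aryl group should migrate well since the ring's pi system could stabilize the bridging carbon. It concluded that the barrier should be lower than for a simple alkyl group. For the overall energy, the forecaster reasoned that the strong triple bond of dinitrogen and the new isocyanate linkage should pay far more than the broken bonds cost. It expected a strongly downhill step.

Now for numbers. The level is ωB97M-V/def2-TZVP//B3LYP-D3(BJ)/def2-SVP in the gas phase and the energies are given in electronic energy, unless something else is named; a barrier is counted from the reactant at its lowest located minimum.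

In the calculation, the step has to clear a barrier of 31.8 kcal/mol in electronic energy above the reactant at its lowest located minimum at ωB97M-V/def2-TZVP//B3LYP-D3(BJ)/def2-SVP in the gas phase.

The blind forecast of 28.0 kcal/mol for the barrier in electronic energy above the reactant at its lowest located minimum at ωB97M-V/def2-TZVP//B3LYP-D3(BJ)/def2-SVP in the gas phase was 3.8 kcal/mol too low.

Next question: where does the count start? The end of the path itself offers a zero of its own. That zero gives a barrier of 31.7 kcal/mol in electronic energy above the minimum at the reactant end of the path at ωB97M-V/def2-TZVP//B3LYP-D3(BJ)/def2-SVP in the gas phase.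

Now the same structures under other levels. Keeping the structures of the saddle point and of the minima on both sides as B3LYP-D3(BJ)/def2-SVP gave them, the barrier in electronic energy above the reactant at its lowest located minimum in the gas phase is 41.0 kcal/mol at B3LYP-D3(BJ)/def2-SVP, 35.3 kcal/mol at B3LYP/6-31G(d), 37.6 kcal/mol at M06-2X/6-31G(d), 36.0 kcal/mol at M06-2X/def2-TZVP and 31.8 kcal/mol at ωB97M-V/def2-TZVP.

Each of these can be set beside the level of the geometry, one at a time. Starting with the first, set against B3LYP-D3(BJ)/def2-SVP, B3LYP/6-31G(d)//B3LYP-D3(BJ)/def2-SVP lowers the barrier, counted from the reactant at its lowest located minimum, by 5.6 kcal/mol, both in electronic energy in the gas phase. In the same way, set against B3LYP-D3(BJ)/def2-SVP, M06-2X/6-31G(d)//B3LYP-D3(BJ)/def2-SVP lowers the barrier, counted from the reactant at its lowest located minimum, by 3.3 kcal/mol, both in electronic energy in the gas phase. Closing this row, set against B3LYP-D3(BJ)/def2-SVP, M06-2X/def2-TZVP//B3LYP-D3(BJ)/def2-SVP lowers the barrier, counted from the reactant at its lowest located minimum, by 5.0 kcal/mol, both in electronic energy in the gas phase.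

Four continuum treatments come in after that. Going from the gas phase to a conductor-like polarizable continuum model of acetonitrile at B3LYP-D3(BJ)/def2-SVP, in electronic energy, lowers the barrier, counted from the reactant at its lowest located minimum, by 2.4 kcal/mol. Next, going from the gas phase to the SMD (solvation model based on density) continuum model of acetonitrile at B3LYP-D3(BJ)/def2-SVP, in electronic energy, lowers the barrier, counted from the reactant at its lowest located minimum, by 1.9 kcal/mol. For the other solvent, going from the gas phase to a conductor-like polarizable continuum model of toluene at B3LYP-D3(BJ)/def2-SVP, in electronic energy, lowers the barrier, counted from the reactant at its lowest located minimum, by 1.3 kcal/mol. The fourth case: going from the gas phase to the SMD (solvation model based on density) continuum model of toluene at B3LYP-D3(BJ)/def2-SVP, in electronic energy, moves the barrier, counted from the reactant at its lowest located minimum, by 0.7 kcal/mol, which counts as about the same.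

Last, where the step leads.

The step ends with a reaction energy of -55.1 kcal/mol in electronic energy between the minima at the two ends of the path at ωB97M-V/def2-TZVP//B3LYP-D3(BJ)/def2-SVP in the gas phase.

The step shows a reaction energy of -47.0 kcal/mol in electronic energy between the minima at the two ends of the path at B3LYP-D3(BJ)/def2-SVP in the gas phase.

The step also has a reaction energy of -52.8 kcal/mol in electronic energy between the separate, relaxed molecules of the two sides at ωB97M-V/def2-TZVP//B3LYP-D3(BJ)/def2-SVP in the gas phase.

The blind forecast of -35.0 kcal/mol for the reaction energy in electronic energy between the separate, relaxed molecules of the two sides at ωB97M-V/def2-TZVP//B3LYP-D3(BJ)/def2-SVP in the gas phase was 17.8 kcal/mol too high.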